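Notes to self on the carbon monoxide loss from `[H]/N=C(/C#N)C(=O)N(C)O`. What the forecaster could see: the drawn structures, the list of bonds that change, and the method that was going to be used. What it could not see: any energy, any length, any bond order from the calculation.

The structures first. The labelled reaction is `[H]/N=[C:9](/C#N)[C:1](=[O:8])[N:7](C)O>>[O+:8]#[C-:1].[H]/N=[C:9](/C#N)[N:7](C)O`. C1 is the carbonyl carbon, doubly bonded to O8. On one side it is joined to C9, the imine carbon, which also carries the cyano group. On the other side it is joined to N7, which carries a methyl group and a hydroxy group. In the products C1 and O8 leave as carbon monoxide, `[C-:1]#[O+:8]`, and what remains is `[H]/N=[C:9](/C#N)[N:7](C)O`. Read off the drawings, C1-C9 breaks, N7-C1 breaks, and N7-C9 forms. The atoms C1, C9 and N7 make up a three-membered ring at the saddle point, with O8 hanging outside it.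

Now the forecast, kept brief. The forecaster pictured N7 swinging across the departing carbonyl carbon to reach C9. The forecaster reasoned that both single bonds to C1 would have to weaken before the triple bond of carbon monoxide could pay anything back. It reasoned that the lone pair on N7 would need to turn out of conjugation with the carbonyl group before it could reach C9. The forecaster thought the cyano and imine groups should make C9 electrophilic, which would help the attack by N7. In the forecaster's view the hydroxy group would do something, though not a great deal, for the nucleophilicity of N7. The forecaster judged that the charge-separated carbon monoxide would supply hardly any driving force, so it expected a barrier of the kind it associated with gas phase decarbonylations. For the geometry, the forecaster expected C1-C9 to be stretched beyond an ordinary single bond and N7-C9 to be long yet clearly closing. The forecaster assumed that breaking and making would be about equally advanced in a triangular migration, so it expected a central transition state.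

On to the calculation, geometry before energy. I start with the bond being made: the optimised saddle point has N7-C9 at 1.76 Å at the transition state, against N7-C9 at 1.40 Å at the product end of the path. The blind forecast of 1.95 Å for N7-C9 at the transition state came out 0.19 Å too long. The bond to the imine carbon starts from C1-C9 at 1.53 Å at the reactant end of the path, and the saddle point shows C1-C9 at 1.82 Å at the transition state. For this second distance, the forecast of 2.05 Å for C1-C9 came out 0.23 Å too long. The third side of the triangle, for my own reference, goes from N7-C1 at 1.35 Å at the reactant end of the path to N7-C1 at 1.57 Å at the transition state. The structure is a proper saddle point with a single imaginary frequency of 601i cm-1, and C1-C9 makes up 51% of the stretching of the three forming and breaking bonds in the imaginary mode.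

How far along is each bond? A convention to fix beforehand: bond orders are Wiberg bond orders in the IAO basis and charges are IAO charges, at B3LYP-D3(BJ)/def2-SVP. In these terms N7-C9 has made 50% of its change in bond order at the transition state, and C1-C9 has made 49% of its change in bond order. For the amide-type bond, N7-C1 has made 37% of its change in bond order. Over the whole triangle, the three forming and breaking bonds have made 45% of their change in bond order on average. As to where the saddle point sits on the path, the blind forecast that the transition state would be central holds: this is a central transition state.

Energies come at the end. The convention: what follows is electronic energy at M06-2X/def2-TZVP on geometries from B3LYP-D3(BJ)/def2-SVP in the gas phase wherever nothing else is named, with each barrier counted from the minimum at the reactant end of the path. Between the two ends the calculation finds a reaction energy of 7.1 kcal/mol in electronic energy between the minima at the two ends of the path at M06-2X/def2-TZVP//B3LYP-D3(BJ)/def2-SVP in the gas phase. The climb to the saddle point comes out as a barrier of 76.6 kcal/mol in electronic energy above the minimum at the reactant end of the path at M06-2X/def2-TZVP//B3LYP-D3(BJ)/def2-SVP in the gas phase. Set against that number, the blind forecast of 46.0 kcal/mol for the barrier in electronic energy above the minimum at the reactant end of the path at M06-2X/def2-TZVP//B3LYP-D3(BJ)/def2-SVP in the gas phase came out 30.6 kcal/mol too low.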